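`C[C@H]1C(=O)N(c2cc[c:6]([Br:3])cc2)C(=O)N1CC1CCCCC1.[Cu:2]<-1([N:5]2CCCC2=[O:4])<-[NH](CC[NH:1]1C)C`

How high is the barrier for copper to enter the C6-Br3 bond of this aryl bromide? The drawing gives the step: `C[C@H]1C(=O)N(c2cc[c:6]([Br:3])cc2)C(=O)N1CC1CCCCC1.[Cu:2]<-1([N:5]2CCCC2=[O:4])<-[NH](CC[NH:1]1C)C>>[Cu:2]<-1([Br:3])(<-[NH](C)CC[NH:1]1C)([c:6]1ccc(N2C([C@H](C)N(CC3CCCCC3)C2=O)=O)cc1)[N:5]1CCCC1=[O:4]`. The step is an oxidative addition of an aryl halide to a neutral copper complex. As drawn, Cu2-C6 and Cu2-Br3 form, and C6-Br3 breaks. Behind both energies and geometries stands a neural network potential, OrbMol v2. In the drawing an arrow marks a bond for which the ligand gives both electrons. The ligands of Cu2 at the start include dimethylethylenediamine and a deprotonated pyrrolidinone. The diamine holds Cu2 through both nitrogens, and H1 sits on one of them. N5 belongs to the ring that carries O4 as its carbonyl oxygen. The aryl ring bears Br3 on C6 and, para to C6, the imide nitrogen of a hydantoin ring, whose other nitrogen carries a cyclohexylmethyl group. At the start the two drawn molecules lie together as one complex. All three points were computed with paired spins, as a singlet. At the start the aryl halide lies beside the complex and is not bound to Cu2, so the barrier holds its whole approach.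

The forecaster had the structures, the type of step, the method and a remark on the start, and no number. The forecaster took the amidate at N5 as the key donor, pushing electron density into a low-valent Cu2 and readying it for a step that remained costly for copper. It pictured a concerted three-centre insertion, with Cu2 attacking the ipso carbon C6 while Br3 slid onto the metal. The imide nitrogen on the ring, its electrons drawn away by the carbonyls, made the group mildly electron-withdrawing and was thought to trim the barrier only a little by lowering the acceptor level at C6-Br3. It judged the bromide a moderately good leaving group, yet reasoned that the strong carbon-bromine bond and the weakly reducing metal argued for a high barrier, with any dispersion stabilisation in the first contact lost on the way. The forecaster saw the product as a crowded, unfavourable copper species in which the new Cu2-C6 and Cu2-Br3 bonds only partly repaid the broken bond, with no charge separation rewarded in the gas phase. It reasoned that an uphill step pointed to a late saddle point, with Cu2-C6 almost formed and C6-Br3 well stretched.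

OrbMol v2 aims to copy ωB97M-V/def2-TZVPD; a small network trained at this level on like steps corrected its electronic energies. Zero-point energy is left out of the electronic energies. Gas-phase electronic energy is meant, counted from the first minimum, except where stated. The step climbs over a barrier of 19.1 kcal/mol in electronic energy. The barrier counts from one conformer and arrangement of the partners, and a lower one is not ruled out. The same step has a free energy barrier of 17.7 kcal/mol at 298 K and one atmosphere (low modes treated after Grimme). The thermal terms come from the uncorrected potential. Counted from the start, the final form is 16.1 kcal/mol higher in electronic energy. In free energy at 298 K, the end minus the start is 15.5 kcal/mol. The profile also contains a return barrier of 3.0 kcal/mol in electronic energy. One barrier of the step, forward or back, is near the error of the method. C6-Br3 goes from 1.90 Å through 2.32 Å in the transition structure to 2.91 Å. At the saddle point Cu2-C6 is 1.98 Å, in the product form 1.91 Å. Cu2-Br3 is 2.33 Å both at the saddle point and in the product form. Cu2-N5 is 2.10 Å in the transition state and 2.07 Å in the product form. At the transition state the angle C6-Cu2-Br3 is 65°, in the product form 86°. The angle N5-Cu2-C6 is 111° at the saddle point and 98° in the product form. In the reactant form H1···O4 is 2.0 Å, at the transition state 1.7 Å, in the product form 1.7 Å. On the barrier in electronic energy the forecaster gave 28.0 kcal/mol, which is 8.9 kcal/mol too high. The guess of 12.0 kcal/mol for end minus start in electronic energy came out 4.1 kcal/mol too low. The guess of 1.98 Å for Cu2-C6 in the transition structure met the computed value. The guess of 2.22 Å for C6-Br3 at the transition state proved 0.10 Å too short.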